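The groups at the reacting atoms can be read straight off the drawing of `C[CH:5]([NH2:3])[CH2:1][C:9](=O)O>>C[CH:5]=[CH2:1].O=[C:9](O)[NH2:3]`: an amino group, with N3 as its nitrogen, and a methyl group sit on C5, and a carboxylic acid group, with C9 as its carbon, sits on C1. This step is classed by the bonds that change in it: a carbon-nitrogen bond forms, a carbon-carbon bond breaks, a carbon-nitrogen bond breaks and a carbon-carbon single bond becomes a double bond; the other members are steps that start from one molecule, taken from two public data sets and computed anew, that share this pattern. The sorting looks at the changing bonds and at which of them share an atom, at nothing beyond in the molecule; the members hold up to 10 non-hydrogen atoms. The starting molecule `C[CH:5]([NH2:3])[CH2:1][C:9](=O)O` is a small amino acid with a chain of four carbons: the methyl carbon, C5, C1 and C9 in a row. C5 also bears one hydrogen, C1 bears two hydrogens, and C9 bears a carbonyl oxygen and a hydroxyl group. As drawn, N3 and C9 are joined through C5 and C1, three bonds apart. The C5-N3 bond breaks, the C1-C9 bond breaks, and the new C9-N3 bond forms, so the amino group passes from C5 to C9. At the saddle point, the reacting atoms N3, C5, C1 and C9 form a ring of four atoms. One molecule gives two: in propene, `[CH2:1]=[CH:5]C`, C5-C1 has risen to a double bond, with C5 bearing the methyl group and C1 a methylene end, and in carbamic acid, `[NH2:3][C:9](=O)O`, C9 bears N3 in place of C1. On geometries from B3LYP-D3(BJ)/def2-SVP throughout: electronic energies in the gas phase, with barriers from the minimum at the reactant end of the path. From M06-2X/def2-TZVP to ωB97M-V/def2-TZVP this step's barrier goes from 68.2 kcal/mol to 67.6 kcal/mol: by -0.6 kcal/mol. In its class, 419 steps computed alike, the same change comes to +0.1 kcal/mol in the median and to between -1.2 kcal/mol and +1.2 kcal/mol in eight of ten: this step lies inside that span. The class's median move is small, +0.1 kcal/mol, so it is the allowance that counts; for a next step computed alike expect the barrier at ωB97M-V/def2-TZVP within 1.3 kcal/mol of its barrier at M06-2X/def2-TZVP plus the class's median: the sum lay that near in eight of ten or more of the steps counted. This step's own barriers, 68.2 kcal/mol at M06-2X/def2-TZVP and 67.6 kcal/mol at ωB97M-V/def2-TZVP, differ by 0.6 kcal/mol; adding the median gives 68.3 kcal/mol and leaves 0.7 kcal/mol: within the allowance; on this step the median added makes the miss larger, not smaller. This step is itself among the 419 steps counted.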